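`C[c:7]1[n:2][n:3][cH:1][n:10][n:6]1.CC[C:9]#[C:8]C>>CC[C:9]1=[C:8](C)[C@H:1]2[N:3]=[N:2][C@:7]1(C)[N:6]=[N:10]2`

`C[c:7]1[n:2][n:3][cH:1][n:10][n:6]1.CS[C:9]#[C:8]C>>CS[C:9]1=[C:8](C)[C@H:1]2[N:3]=[N:2][C@:7]1(C)[N:6]=[N:10]2`

Taken from left to right as drawn, each of the two reactions is a Diels-Alder reaction of an azine with an alkyne.

Same in both: the left-hand side is the azine, a six-membered ring running C7, N2, N3, C1, N10, N6, with a methyl group on C7 and a hydrogen on C1, plus an alkyne with the triple bond C9-C8 and a methyl group on C8. The alkyne is the one partner that differs: in the ethyl member C9 carries an ethyl group, in the methylthio member a methylthio group, bonded through sulfur. Each right-hand side is one molecule. Its new bonds, the same in both members, are C7-C9 and C1-C8. No link between two atoms is gone outright. C9-C8 is a double bond on the right-hand side. In the old ring, drawn aromatic on the left, C7-N2, C7-N6, N3-C1 and N10-C1 are single bonds on the right, and N2-N3 and N6-N10 are double bonds. C1 and C7 are now bridgeheads, linked by three bridges of two atoms each. The changed group sits directly on C9 on both sides, on an atom whose bonds change.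

Either member's reaction energy is a difference between the separate, relaxed molecules of the two sides: right-hand side less left-hand side; the same structures, those optimised at B3LYP-D3(BJ)/def2-SVP, are used at both levels; what is compared throughout is the electronic reaction energy in the gas phase; reaction energies are ranked with their signs, the more negative being the lower, and not ranked at 1.0 kcal/mol or less apart.

The ethyl member has a reaction energy of -26.2 kcal/mol at B3LYP/def2-SVP, the methylthio member one of -27.8 kcal/mol: the methylthio member is lower in reaction energy by 1.6 kcal/mol.

The ethyl member's reaction energy at B3LYP-D3(BJ)/def2-SVP amounts to -37.1 kcal/mol, the methylthio member's to -39.2 kcal/mol; the difference comes to 2.1 kcal/mol, and the lower value belongs to the methylthio member.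

The difference, the methylthio member's reaction energy less the ethyl member's, is itself a reaction energy: that of a formal exchange, the methylthio member's reaction run forwards and the ethyl member's run backwards.

The step from B3LYP/def2-SVP to B3LYP-D3(BJ)/def2-SVP changes the reaction energy of the ethyl member by -10.9 kcal/mol and that of the methylthio member by -11.4 kcal/mol; the difference was -1.6 kcal/mol and becomes -2.1 kcal/mol: a change of 0.5 kcal/mol.

The count for this class covers 100 pairs built from 84 reactions: a pair's difference changes by a median of 0.9 kcal/mol, against 8.2 kcal/mol for a reaction energy alone, both as sizes; in eight pairs out of ten the change is 2.0 kcal/mol or less; a lower member is named at B3LYP/def2-SVP in 85 pairs; at B3LYP-D3(BJ)/def2-SVP that member stays lower in 81, gives way in none, and the call is too close in 4; this pair was itself counted for the class.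

For one more pair from the class, the difference at B3LYP-D3(BJ)/def2-SVP can be put equal to the one at B3LYP/def2-SVP, a rule that is off by 2.0 kcal/mol or less eight times out of ten; of the 85 ranked pairs the ranking survives in 81; single reaction energies are shifted at least twice as much, 8.2 kcal/mol against 0.9 kcal/mol in the median; whether either level is right in itself, these counts do not say.

This pair: a change of 0.5 kcal/mol in the difference, within the 2.0 kcal/mol that covers eight pairs in ten; the methylthio member stays the lower member, at B3LYP/def2-SVP and at B3LYP-D3(BJ)/def2-SVP.

How often such an estimate holds was counted on some computed cases of the class; for further cases it may hold less often.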